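The reactant `[CH3:9][CH2:5]O[C@H]1C[C@H]1C` is an ether. On one side of the oxygen sits a cyclopropane ring that bears a methyl group; on the other side sits an ethyl group. The reacting atoms all belong to the ethyl group: C5 is the carbon bonded to the oxygen and carries H5, and C9 is the terminal methyl carbon and carries H9. The labelled reaction is `C[C@@H]1C[C@@H]1O[CH2:5][CH3:9]>>C[C@@H]1C[C@@H]1O[CH:5]=[CH2:9].[H][H]`. The ring and its methyl group are drawn alike on both sides.

Four bonds change between the drawn structures. C5-H5 breaks and C9-H9 breaks. H9-H5 forms, which gives dihydrogen. C9-C5 rises to a double bond, which gives the vinyl ether `[CH2:9]=[CH:5]O[C@H]1C[C@H]1C`. The four reacting atoms C5, H5, H9 and C9 form a ring of four atoms at the transition state.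

The forecaster reasoned that a lone pair on the oxygen could feed electron density into C5 as H5 departs. It reasoned that H5 would then leave with hydride-like character and that H9 would leave C9 with proton-like character. The forecaster expected this polarization to bring the barrier below that of a hydrocarbon without oxygen. The forecaster argued that the oxygen should help the loss of H5 from C5 beyond the loss of H9 from C9, so that C5-H5 should be the more stretched of the two breaking bonds. The forming H9-H5 bond was expected to be still long compared with that of a hydrogen molecule. The forecaster thought that H9-H5 would have gained only part of its final strength while C5-H5 would have lost the greater part of its own.

How long are the three bonds at the saddle point? In the reactant the calculation gives C5-H5 at 1.10 Å in the reactant as the data set optimised it and C9-H9 at 1.09 Å. At the saddle point it gives H9-H5 at 1.16 Å and C9-H9 at 1.44 Å and C5-H5 at 1.71 Å at the transition state. For the breaking bond at C5, the forecast of 1.50 Å for C5-H5 came out 0.21 Å too short. For the forming bond, the forecast of 0.95 Å for H9-H5 came out 0.21 Å too short. The hydrogen molecule of the product side has H9-H5 at 0.75 Å in the products as the data set optimised them together.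

How far has each bond come? In what comes next, by bond order is meant the Wiberg bond order in the IAO basis, by charge the IAO charge, at B3LYP-D3(BJ)/def2-SVP on the data set's geometries. The calculation gives that C5-H5 has made 73% of its change in bond order at the transition state, that C9-H9 has made 71% of its change in bond order, and that H9-H5 has made 21% of its change in bond order. On the two breaking bonds: at the transition state, C5-H5 and C9-H9 are about equally far along. On which bond is further along: the blind forecast that C5-H5 would be further along than H9-H5 at the transition state holds: at the transition state, H9-H5 is less advanced than C5-H5. As to where the saddle point lies between the two sides, the calculation finds that the saddle point is central.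

Where does the charge sit? In the reactant the two hydrogens carry 0.10 e on H5 in the reactant as the data set optimised it and 0.14 e on H9. At the saddle point the calculation gives -0.29 e on H5 at the transition state and 0.27 e on H9. The two carbons there carry 0.20 e on C5 and -0.55 e on C9.

How high is the barrier? For the energies, the level is ωB97X-D3/def2-TZVP in the gas phase and the energies are given in electronic energy, unless something else is named; a barrier is counted from the reactant as the data set optimised it. The energies at ωB97X-D3/def2-TZVP are those of the data set of Grambow, Pattanaik and Green; the set checked that the motion of the imaginary mode fits the bonds that change and reports no path followed down from the saddle point; bond orders, charges and any energy named at B3LYP-D3(BJ)/def2-SVP are ours, on the data set's geometries. The calculation gives a barrier of 115.4 kcal/mol in electronic energy at ωB97X-D3/def2-TZVP in the gas phase (above the reactant as the data set optimised it). On this height, the blind forecast of 92.0 kcal/mol for the barrier in electronic energy at ωB97X-D3/def2-TZVP in the gas phase (above the reactant as the data set optimised it) came out 23.4 kcal/mol too low. For the two sides the calculation gives a reaction energy of 36.7 kcal/mol in electronic energy at ωB97X-D3/def2-TZVP in the gas phase (between the two sides as the data set optimised them). For the back reaction it gives a reverse barrier of 78.7 kcal/mol in electronic energy at ωB97X-D3/def2-TZVP in the gas phase (above the products as the data set optimised them together, as one complex).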